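Which bonds have to be made and broken in this reaction, and between which labelled atoms: `C1C[N+:2]([O-:3])=[CH:7]C1.Fc1ccc([C:8](c2ccccc2)=[S:1])cc1>>Fc1ccc([C@:8]2(c3ccccc3)[O:3][N:2]3CCC[C@H:7]3[S:1]2)cc1`?

C7-S1 and O3-C8 are the two bonds that have to be made. As drawn, from left to right, this step is a 1,3-dipolar cycloaddition of a nitrone to a thiocarbonyl group. The other way round in which these two partners could join is not computed here, so this calculation says nothing on which way round is preferred.

Let us take the molecules one at a time. The nitrone `[O-:3][N+:2]1=[CH:7]CCC1` is a five-membered ring of N2, C7 and three methylene carbons. N2 carries the positive formal charge and is double-bonded to C7, which bears one hydrogen. O3 is attached to N2 and carries the negative formal charge. The partner `Fc1ccc([C:8](=[S:1])c2ccccc2)cc1` brings a double bond between C8 and S1. C8 also bears two aryl rings: a plain phenyl ring and a phenyl ring with fluorine para to C8.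

On the right stands a single molecule, `Fc1ccc([C@:8]2(c3ccccc3)[O:3][N:2]3CCC[C@H:7]3[S:1]2)cc1`. Here S1 is bonded to both C7 and C8, and O3 to both N2 and C8. A new five-membered ring closes through C8, O3, N2, C7 and S1, and it shares the C7-N2 bond with the ring that came from the nitrone.

Now the other half of your question. No atom leaves its partner on the way across: C7-N2 drops to a single bond, and S1-C8 drops to a single bond. The product is drawn with no formal charge on N2 or O3. C7 now bears its hydrogen, S1, N2 and a methylene carbon of the ring, while C8 bears O3, S1 and both aryl rings, and both centres are drawn with a defined configuration.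

The comparison is of electronic energies in the gas phase; a reaction energy is the difference between the separate, relaxed molecules of the two sides; the geometries come from B3LYP-D3(BJ)/def2-SVP and stay the same at both levels. At B3LYP-D3(BJ)/def2-SVP this step's reaction energy is -19.4 kcal/mol; at B3LYP-D3(BJ)/def2-TZVP it is -12.8 kcal/mol: the reaction energy shifts by +6.6 kcal/mol. Within the class, over 40 counted steps, shifts run from +4.3 kcal/mol to +7.0 kcal/mol in eight cases of ten, with a median of +5.3 kcal/mol; this step, not one of those counted, lies inside that span. On a further step of the class, add 5.3 kcal/mol to its reaction energy at B3LYP-D3(BJ)/def2-SVP to estimate the one at B3LYP-D3(BJ)/def2-TZVP, allowing 1.7 kcal/mol, as far as that span reaches from the median; such a margin covers the move from one level to the other and says nothing of the error left at the second. Worked on this step, -19.4 kcal/mol plus 5.3 kcal/mol makes -14.1 kcal/mol; the calculation at B3LYP-D3(BJ)/def2-TZVP has -12.8 kcal/mol, a gap of 1.3 kcal/mol, inside the margin. For steps of this kind the more reliable ωB97M-V/def2-TZVP puts the reaction energy about 10 kcal/mol lower than B3LYP-D3(BJ)/def2-TZVP does, which would make it about -23 kcal/mol for this step.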